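`O=[C:2]=[C:8](F)F.Cl[C:1]#[CH:9]>>O=[C:2]1[C:8](F)(F)[C:1](Cl)=[CH:9]1`

`O=[C:2]=[C:8](F)F.C[Si](C)(C)[C:1]#[CH:9]>>C[Si](C)(C)[C:1]1=[CH:9][C:2](=O)[C:8]1(F)F`

As drawn, from left to right, either reaction is a [2+2] cycloaddition of a ketene with an alkyne to a cyclobutenone.

In both reactions the ketene is the same molecule, difluoroketene: C2 carries the oxygen by a double bond and is double-bonded to C8, and C8 carries two fluorine atoms. The alkyne has the same core in both reactions as well, a carbon-carbon triple bond between C1 and C9, with one hydrogen on C9. Two bonds form, and they are the same in the chloro member and the trimethylsilyl member: C8-C1 joins the fluorine-bearing carbon of the ketene to the substituted alkyne carbon, and C2-C9 joins the carbonyl carbon to the alkyne carbon that bears hydrogen. No atom leaves either molecule. C8-C2 drops to a single bond, and C9-C1 drops to a double bond. The one group that is changed is the substituent on C1: a chlorine atom in the chloro member, and a trimethylsilyl group, bonded through silicon, in the trimethylsilyl member. It sits directly on an atom that gains a bond. The products are four-membered rings of C2, C8, C1 and C9: cyclobutenones with the ketone at C2, the two fluorine atoms on C8 and the ring double bond between C1 and C9.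

Two barriers that lie 1.0 kcal/mol or less apart count as too close to call; both levels are asked on one set of geometries, optimised at B3LYP-D3(BJ)/def2-SVP; the barriers are told in electronic energy, in the gas phase; the zero of both barriers is the separated molecules. At M06-2X/def2-TZVP one finds a barrier of 10.5 kcal/mol for the chloro member and of 4.3 kcal/mol for the trimethylsilyl member: the two lie 6.2 kcal/mol apart, and the trimethylsilyl member has the lower barrier. The chloro member comes to a barrier of 10.9 kcal/mol at ωB97M-V/def2-TZVP, the trimethylsilyl member to one of 4.7 kcal/mol: the two lie 6.2 kcal/mol apart, and the trimethylsilyl member has the lower barrier. With the change of level the chloro member's barrier moves by +0.4 kcal/mol and the trimethylsilyl member's by +0.4 kcal/mol; the gap, the trimethylsilyl member's barrier less the chloro member's, stays at -6.2 kcal/mol: no move, to the tenth. For the 68 pairs counted in this class, which 57 reactions make up, a gap moves by 0.5 kcal/mol in the median where a barrier moves by 0.6 kcal/mol (sizes alone), and by 1.2 kcal/mol or less in eight pairs of ten; where the gap is called at M06-2X/def2-TZVP, in 56 pairs, the order holds at ωB97M-V/def2-TZVP in 56, turns in none and is too close to call in none; this pair is one of those counted. As for a further pair of this class, the gap at M06-2X/def2-TZVP carries over to ωB97M-V/def2-TZVP as it is, within 1.2 kcal/mol in eight cases of ten; against a gap's 0.5 kcal/mol, a barrier's own median move is 0.6 kcal/mol: more, but not twice as much; how true either level is lies outside these numbers. This pair's gap moves by 0.0 kcal/mol, within the 1.2 kcal/mol that eight of ten keep; the order of the two holds, with the trimethylsilyl member the lower at M06-2X/def2-TZVP as at ωB97M-V/def2-TZVP.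

How often such an estimate holds was counted on some computed cases of the class; for further cases it may hold less often.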